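`[Rh+2:3]<-1<-2<-3<-4(<-[c]5([c]4([c-]1([c]2([c]53C)C)C)C)C)([O:5]C(=[O:1])C)<-[n:2]1c2cc(NCC#C)ccc2nc(C)c1-c1[cH:6]c2ccccc2cc1`

Start at the metal, Rh3, and read the groups that sit next to it as you follow the step: `[Rh+2:3]<-1<-2<-3<-4(<-[c]5([c]4([c-]1([c]2([c]53C)C)C)C)C)([O:5]C(=[O:1])C)<-[n:2]1c2cc(NCC#C)ccc2nc(C)c1-c1[cH:6]c2ccccc2cc1>>[Rh+2:3]<-1<-2<-3<-4<-5([c:6]6c(-c7c(nc8ccc(cc8[n:2]75)NCC#C)C)ccc5ccccc65)(<-[c]5(C)[c]1([c-]4(C)[c]2([c]35C)C)C)<-[O:5]=C([OH:1])C`. The ligands on Rh3 at the start include pentamethylcyclopentadienyl and acetate. Both energies and geometries stem from a neural network potential, OrbMol v2. The remaining neighbour is N2, a ring nitrogen of a quinoxaline. Beside N2, that quinoxaline carries a naphthyl group, and the next ring carbon along carries a methyl group. On its benzene ring sits an amine nitrogen with a propargyl chain, which the step leaves untouched. The acetate sits on the metal through O5, while its carbonyl oxygen, O1, points away. On the naphthyl group, look at C6, the ring carbon beside the point of attachment, which carries H6.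

Which bonds change? As drawn, Rh3-C6 and H6-O1 form, and C6-H6 breaks. The drawing shows a metalation of an aromatic carbon by rhodium, with the proton passed to a bound carboxylate. At the end, a new ring runs through Rh3, N2, the carbons that join the quinoxaline to the naphthyl group, and C6. Acetic acid stays on the metal through O5, with its hydrogen on O1.

What does the drawing leave open? How far from the metal is C6 at the start? At the start C6 is within reach of Rh3, a contact that is not drawn. How does the metal take hold of that carbon? In the first minimum Rh3-C6 is 2.51 Å, at the transition state 2.19 Å, in the second minimum 2.03 Å. And the hydrogen, how does it cross? C6-H6 passes from 1.09 Å in the first minimum to 1.36 Å at the saddle. At the transition state H6-O1 is 1.27 Å, in the second minimum 0.98 Å. Does it travel in a line? The angle C6-H6-O1 is 171° in the transition state. Does the acetate let go of the metal along the way? In the first minimum Rh3-O5 is 2.07 Å, at the transition state 2.11 Å, in the second minimum 2.17 Å. What angles does the metal hold? The angle O5-Rh3-C6 is 98° in the transition structure. The angle N2-Rh3-C6 is 76° at the transition state and 77° in the second minimum.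

Now turn to the energies. OrbMol v2 aims to copy ωB97M-V/def2-TZVPD, and a small network taught at that level on like steps corrected its electronic energies. Keep the model in view as well: the whole bears a single positive charge in all, with no counterion. Gas-phase electronic energy is meant, measured from the starting minimum. On that scale the step climbs over a barrier that comes to 9.5 kcal/mol. One starting conformer lies behind the barrier. And where does it land? The step ends 3.1 kcal/mol below its start. Read these figures with one further fact in mind: the electronic energies contain no zero-point energy, while a hydrogen moves in this step. What stands outside the count? Opening the carboxylate chelate comes before this step and is not in the barrier. Just this step of the cycle was computed.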